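Start with what the drawing alone tells. The reactant `[H]/N=[CH:8]/[CH:1](C[C:7](C)=[O:2])[NH2:3]` carries on C1 an amino group, whose nitrogen is N3 and one of whose hydrogens is H3, and an imine carbon, C8. A methylene group links C1 to the ketone carbon C7, which bears O2 and a methyl group. The product is `[H]/N=[CH:8]/[C:7](C)(C/[CH:1]=[N:3]/[H])[OH:2]`. In it C8 is attached to C7, and O2 holds the former H3.

What has to happen to the bonds? C7-C8 forms and O2-H3 forms; C1-C8 breaks and N3-H3 breaks. C1-N3 rises to a double bond, and C7-O2 drops to a single bond. The imine carbon moves from C1 to C7, two carbons along the chain, while a hydrogen passes from nitrogen to oxygen. At the transition state the reacting atoms form a ring of six atoms.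

Nothing in a drawing carries a length or an energy. From what can one borrow them, and on what terms?

What makes these reactions one class: C7-C8 and O2-H3 form, C1-C8 and N3-H3 break, and C1-N3 and C7-O2 change their bond order; one reactant molecule; the RGD1 data set, computed anew at B3LYP-D3(BJ)/def2-SVP. Nothing else is shared by rule. The numbers of the class are counted over 47 of the reactions of this class from the RGD1 data set that we have computed anew, each with a path of our own that joins its two ends.

How far apart are the atoms of the two new bonds at such saddle points? The count yields a median C7-C8 length of 1.97 Å at the transition states of the class and a 90th-percentile C7-C8 length of 2.19 Å. For the hydrogen on its way to oxygen it yields a median O2-H3 length of 1.57 Å and a 90th-percentile O2-H3 length of 1.73 Å.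

What does that say for this reaction, if it is kept out of the count? For the new carbon-carbon bond, the class card's estimate of 1.99 Å for C7-C8 at the transition state, made without this reaction, came out 0.06 Å too long. For the hydrogen and the oxygen, the class card's estimate of 1.57 Å for O2-H3 at the transition state, made without this reaction, came out 0.10 Å too short. Turning to the two bonds that are given up, the class card's estimate of 2.39 Å for C1-C8 at the transition state, made without this reaction, came out 0.20 Å too long, and the class card's estimate of 1.08 Å for N3-H3 at the transition state, made without this reaction, came out 0.02 Å too long. The optimised saddle point itself has lengths of 1.93 Å for C7-C8 and 1.67 Å for O2-H3 and 2.19 Å for C1-C8 and 1.06 Å for N3-H3 at the transition state.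

Lengths of unlike bonds are hard to compare by eye. Which changes have come further? One convention is needed here: by bond order is meant the Wiberg bond order in the IAO basis, at B3LYP-D3(BJ)/def2-SVP. On that measure, at the transition state, O2-H3 is less advanced than C7-C8, and C1-C8 is further along than N3-H3 at the transition state. As for the two bonds to the hydrogen, at the transition state, N3-H3 and O2-H3 are about equally far along. Where on the path does the saddle point lie? The calculation finds that this is an early transition state.

Now the energies, and before them the terms on which they are quoted: what follows is electronic energy at ωB97M-V/def2-TZVP on geometries from B3LYP-D3(BJ)/def2-SVP in the gas phase wherever nothing else is named, with each barrier counted from the minimum at the reactant end of the path. How high do barriers of this class lie? The anchor is a median barrier of the class of 69.4 kcal/mol in electronic energy above the minimum at the reactant end of the path. The upper end of the spread is marked by a 90th-percentile barrier of the class of 89.9 kcal/mol.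

What does the card say for this reaction, and how did that fare? In the event, the class card's estimate of 69.5 kcal/mol for the barrier in electronic energy above the minimum at the reactant end of the path at ωB97M-V/def2-TZVP//B3LYP-D3(BJ)/def2-SVP in the gas phase, made without this reaction, came out 3.1 kcal/mol too high. How well does such an estimate do across the reactions counted? The test gives a mean absolute error of 12.1 kcal/mol for the card's own estimate of the barrier in electronic energy (the median of the other members), each member left out in turn.

Last, the case's own energies. The path leads over a barrier of 66.4 kcal/mol in electronic energy above the minimum at the reactant end of the path at ωB97M-V/def2-TZVP//B3LYP-D3(BJ)/def2-SVP in the gas phase. From one end of it to the other the computed change is a reaction energy of 7.3 kcal/mol in electronic energy between the minima at the two ends of the path at ωB97M-V/def2-TZVP//B3LYP-D3(BJ)/def2-SVP in the gas phase.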